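Question: what does the drawn step do to its reactant, bond by bond, and what sits at the atoms that react?

In `C[N+:3]([C-:1](c1cccc(C(F)(F)F)c1)[CH:6]=[CH2:5])=[CH2:8]>>C[N:3]1[C:1](c2cccc(C(F)(F)F)c2)=[CH:6][CH2:5][CH2:8]1`, the reacting end C8 is a methylene end on N3, and N3 also carries a methyl group. The other reacting end, C5, is the methylene end of a vinyl group, whose inner carbon C6 is bonded to C1. Each of C8 and C5 bears two hydrogens. C1 stands between N3 and C6 and bears a phenyl ring with a trifluoromethyl group in the meta position.

The step drawn here, read from left to right, is a 1,5-electrocyclisation of a C-vinyl azomethine ylide.

The reactant is an open molecule whose backbone of five atoms runs from C8 through N3, C1 and C6 to C5. It carries two formal charges, a plus on N3 and a minus on C1. The product is a neutral five-membered ring made of N3 and four carbons. The new bond is C8-C5, which closes that ring between the two methylene ends. No atom leaves its partner in this step. N3-C8 drops to a single bond, and C6-C5 drops to a single bond. C1-C6 rises to a double bond, and this is the one double bond of the new ring. The phenyl ring on C1 is now a substituent on the new ring, at the carbon next to N3.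

The geometries come from B3LYP-D3(BJ)/def2-SVP and stay the same at both levels; reaction energies are differences between the reactant and the product, each at its lowest located minimum; the energies are electronic, in the gas phase. For this step the calculation gives a reaction energy of -38.1 kcal/mol at B3LYP-D3(BJ)/def2-SVP and of -35.7 kcal/mol at B3LYP-D3(BJ)/def2-TZVP; the shift is +2.4 kcal/mol. Among the 124 steps counted for this class, shifts run from +2.3 kcal/mol to +3.9 kcal/mol in eight cases of ten, with a median of +2.9 kcal/mol; this step is among those counted and lies inside that span. With a further step of this class in hand, its reaction energy at B3LYP-D3(BJ)/def2-SVP plus 2.9 kcal/mol stands for the one at B3LYP-D3(BJ)/def2-TZVP, with a margin of 1.0 kcal/mol, as far as that span reaches from the median; what the margin covers is the shift's spread among the counted steps, not the error of either level. This step by the rule: -38.1 kcal/mol plus 2.9 kcal/mol comes to -35.2 kcal/mol; at B3LYP-D3(BJ)/def2-TZVP the calculation gives -35.7 kcal/mol, a gap of 0.5 kcal/mol, inside the margin. On the same geometries the more reliable ωB97M-V/def2-TZVP gives this step a reaction energy of -46.1 kcal/mol.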